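Let us begin with what is drawn on the board. One molecule is `CC(=O)[N-:8][N+:6](C)=[CH2:2]`. C2 is a bare methylene end, double-bonded to N6, and N6 bears a methyl group and the formal positive charge. N6 is also bonded to N8, which carries the formal negative charge and an acetyl group. The other molecule is `CS[C:7]#[CH:9]`, a terminal alkyne: C7 bears a methylthio group through its sulfur, and C9 bears only a hydrogen.

Now the fork. We have two ends on one molecule and two carbons on the other, and they can meet in two ways. The substituted carbon at nitrogen path forms C2-C9 and N8-C7: `CC(=O)[N-:8][N+:6](C)=[CH2:2].CS[C:7]#[CH:9]>>CS[C:7]1=[CH:9][CH2:2][N:6](C)[N:8]1C(C)=O`. The substituted carbon at carbon path forms C2-C7 and N8-C9: `CC(=O)[N-:8][N+:6](C)=[CH2:2].CS[C:7]#[CH:9]>>CS[C:7]1=[CH:9][N:8](C(C)=O)[N:6](C)[CH2:2]1`. On each path C2-N6 drops to a single bond, and the triple bond C7-C9 drops to a double bond. Each product is a five-membered ring with two adjacent nitrogens. In `CSC1=CCN(C)N1C(C)=O` the carbon with the methylthio group is bonded to the acetyl-bearing nitrogen, and in `CSC1=CN(C(C)=O)N(C)C1` it is bonded to the methylene carbon.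

Let us hear a blind forecast before any energy appears. The forecaster reasoned that C2 would be the electron-poor end of its molecule and N8 the electron-rich end. It reasoned that sulfur would donate a lone pair into the triple bond and leave C9 as the nucleophilic carbon of the alkyne. The forecaster expected that the best orbital match would then join C9 to C2 and C7 to N8. The forecaster judged that a methylthio group beside the acetyl-bearing nitrogen would not outweigh that match. The forecaster expected that the substituted carbon at nitrogen path would have the lower barrier.

Barriers are counted from the separated molecules; unless something else is named they are given in electronic energy, in the gas phase, at ωB97M-V/def2-TZVP//B3LYP-D3(BJ)/def2-SVP. On the two barriers, the blind forecast that the substituted carbon at nitrogen path would have the lower barrier does not hold: the barrier in electronic energy above the separated molecules at ωB97M-V/def2-TZVP//B3LYP-D3(BJ)/def2-SVP in the gas phase on the substituted carbon at nitrogen path, 8.9 kcal/mol, and that on the substituted carbon at carbon path, 9.7 kcal/mol, are about the same.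

Side by side, the barrier in electronic energy above the separated molecules at ωB97M-V/def2-TZVP//B3LYP-D3(BJ)/def2-SVP in the gas phase of the substituted carbon at carbon path and that of the substituted carbon at nitrogen path lie 0.8 kcal/mol apart, which counts as about the same. For this pair of paths, the substituted carbon at nitrogen path and the substituted carbon at carbon path lie too close to name a winner.

Now we turn from heights to shapes. We walk the substituted carbon at nitrogen path to its saddle point, where the optimised structure has 2.09 Å for C2-C9 and 2.76 Å for N8-C7 at the transition state of the substituted carbon at nitrogen path. To say how far each bond has come we need a measure, and bond orders are Wiberg bond orders in the IAO basis, at B3LYP-D3(BJ)/def2-SVP. On this path the two forming bonds have made 24% of their change in bond order on average at the transition state of the substituted carbon at nitrogen path. Which of the two bonds has moved on? C2-C9 is further along than N8-C7 at the transition state of the substituted carbon at nitrogen path, and the path comes to a synchronicity of 0.50 at the transition state of the substituted carbon at nitrogen path.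

Next we take the same walk along the substituted carbon at carbon path. Its saddle point has 2.38 Å for C2-C7 and 2.22 Å for N8-C9 at the transition state of the substituted carbon at carbon path. Here the two forming bonds have made 24% of their change in bond order on average. And the two new bonds? At the transition state of the substituted carbon at carbon path, N8-C9 and C2-C7 are about equally far along, and this path comes to a synchronicity of 0.97 at the transition state of the substituted carbon at carbon path.

Now we hold the two saddle points next to each other, one question at a time. How far has the making of the new bonds come overall? The mean share of their change in bond order that the two forming bonds have made at the transition state of the substituted carbon at nitrogen path, 24%, and that at the transition state of the substituted carbon at carbon path, 24%, are about the same. How evenly do the two new bonds share that change? The synchronicity at the transition state of the substituted carbon at carbon path, 0.97, is larger than that at the transition state of the substituted carbon at nitrogen path, 0.50. Where along the reaction do the saddle points stand? The transition state is early in both paths.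

We can also look past the saddle points to the two rings. The reaction energy in electronic energy between the separate, relaxed molecules of the two sides at ωB97M-V/def2-TZVP//B3LYP-D3(BJ)/def2-SVP in the gas phase on the substituted carbon at nitrogen path, -61.6 kcal/mol, is higher than that on the substituted carbon at carbon path, -64.6 kcal/mol.

We end with one more look at the two barriers. The barrier in electronic energy above the separated molecules at B3LYP-D3(BJ)/def2-SVP in the gas phase on the substituted carbon at carbon path, 4.9 kcal/mol, is higher than that on the substituted carbon at nitrogen path, 1.4 kcal/mol.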